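`[RhH2+:4]<-1<-2(<-[CH2:1]=[CH:8]1C[O:3][C@@]1(Oc3c(cccc3)OC1)C1=NCCN1)(<-[OH:6]C)<-[P:2](C(C)C)(C(C)C)CC[P:5]2(C(C)C)C(C)C`

The organic partner is an allyl ether, held side-on to Rh4 through its alkene carbons C1 and C8, with O3 joining the allylic methylene to a ring carbon of a benzodioxane that also bears an imidazoline. The step is drawn here: `[RhH2+:4]<-1<-2(<-[CH2:1]=[CH:8]1C[O:3][C@@]1(Oc3c(cccc3)OC1)C1=NCCN1)(<-[OH:6]C)<-[P:2](C(C)C)(C(C)C)CC[P:5]2(C(C)C)C(C)C>>[RhH+:4]<-1(<-[P:5](C(C)C)(C(C)C)CC[P:2]1(C(C)C)C(C)C)([C@H:8]([CH3:1])C[O:3][C@@]1(C2NCCN=2)COc2ccccc2O1)<-[OH:6]C` The step is a hydride shift from a cationic rhodium dihydride to the end carbon of a bound alkene. In the starting complex Rh4 bears bis(diisopropylphosphino)ethane and methanol. H4 and a second hydride complete the metal's sphere alongside the alkene. A neural network potential named OrbMol v2 supplied the energies and coordinates. C1-H4 forms, and Rh4-H4 and Rh4-C1 pass into an agostic contact. The drawing omits it, but at the end H4 and C1 are still held by Rh4, an agostic contact. In the drawn end C8 is an alkyl carbon on Rh4 and C1 is a methyl group, with methanol and the diphosphine still bound. The alkene starts lined up with the bond from Rh4 to H4, so no turn is in the barrier. This is one step of the cycle, from a complex taken as formed. Forms with the ligands rearranged were not computed.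

A blind forecast was made from the drawing, the kind of step and a note on the starting form, with no number in hand. The forecaster saw a crowded cationic dihydride in which the aligned alkene needed little reorganisation, H4 having only to slide onto C1 while C8 stayed on the metal and became a true alkyl carbon. It reasoned that a hydride's spherical orbital can bond to both partners at once, which tends to make such insertions among the cheapest steps of a cycle, and that the positive charge and a strong donor opposite the hydride both pushed the barrier down. Against this it set the crowding of the isopropyl groups by a secondary alkyl carbon beside the ring-bearing chain, and a modest shift in the alkene's polarisation from the electron-withdrawing O3, which might also lend the metal weak support as insertion proceeded. Methanol, it judged, could stay bound with no dissociation to pay for. It settled on a low barrier, an exothermic step and a fairly early saddle point, with H4 still clearly attached to the metal as C1 approached.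

The calculation then took the step from the drawn start to the drawn end. OrbMol v2 aims to copy ωB97M-V/def2-TZVPD; a small network taught at that level on similar steps corrected the electronic energies. The system holds a single positive charge, and the counterion was left out. The electronic energies contain no zero-point energy, while a hydrogen moves in this step. Barriers count from the first minimum, as gas-phase electronic energy. The step passes over a 4.1 kcal/mol barrier. The path was followed from a single starting conformer. The guess of 6.0 kcal/mol for the barrier was 1.9 kcal/mol too high. The end lies at -0.2 kcal/mol against the start, which counts as level. Rh4-H4 stands at 1.61 Å at the saddle point, against 1.57 Å before the step and 1.82 Å after the step. On Rh4-H4 at the saddle the forecaster named 1.67 Å, which is 0.06 Å too long. Rh4-C1 goes from 2.31 Å through 2.24 Å in the transition state to 2.30 Å. C1-H4 is 1.20 Å after the step. The saddle-point length of C1-H4 is left out, as the method fixes it less well. Before the step C8-C1 is 1.37 Å, at the saddle point 1.42 Å, after the step 1.49 Å. Rh4-C8 moves from 2.18 Å at the transition state to 2.09 Å after the step. The angle Rh4-H4-C1 moves from 69° through about 90° at the transition state to 97°. Rh4-P2 runs from 2.41 Å before the step to 2.37 Å at the transition state and to 2.28 Å after the step, while Rh4-P5 is 2.26 Å before the step, 2.31 Å at the saddle point and 2.36 Å after the step. H6 is the hydroxyl hydrogen of methanol and O3 the ether oxygen of the chain, and the distance H6···O3 keeps the value 1.9 Å from start to end.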